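Which bonds change in the step `C/[CH:6]=[C:1](\N)[C:9](O)=[O:3]>>C[CH:6]1[O:3][C:9](O)=[C:1]1N`, how high is its barrier, and what margin does a further step of the same class call for? The steps of one class all share one pattern of changing bonds between the same elements; in this step a carbon-oxygen bond forms, a carbon-carbon single bond becomes a double bond, a carbon-carbon double bond becomes a single bond and a carbon-oxygen double bond becomes a single bond; the members are steps that start from one molecule, taken from a public data set and computed anew. For the class it counts which bonds change and which of them share an atom, nothing else in the molecule; no member has more than 8 non-hydrogen atoms.

C6 carries a methyl group and one hydrogen. C1, joined to C6 by a double bond, carries an amino group and C9. C9 is the carbon of a carboxylic acid group: O3 is its carbonyl oxygen, and C9 also carries a hydroxyl group. Along the chain C6, C1, C9, O3 the two end atoms stand three bonds apart. C6-O3 forms between these two ends. C1-C6 drops to a single bond, C9-C1 rises to a double bond, and C9-O3 drops to a single bond. At the saddle point the reacting atoms form a ring of four atoms. The product's ring holds three carbons and one oxygen; its saturated carbon carries the methyl group and a hydrogen, and the two ends of its double bond carry the amino group and the hydroxyl group.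

B3LYP-D3(BJ)/def2-SVP, gas phase, for energies, geometries and harmonic frequencies alike; in this class one molecule passes through the saddle point, and both barriers count from the minimum at the reactant end of the path. To the electronic barrier is added the change in zero-point energy, the energy that a molecule's vibrations keep even at absolute zero. This step has an electronic barrier of 64.6 kcal/mol; with zero-point energy it stands at 63.1 kcal/mol: a correction of -1.5 kcal/mol. -0.9 kcal/mol is the median correction over 108 of the class's steps, and -1.6 kcal/mol to -0.3 kcal/mol holds four in five of them; the step told here lies inside that range. For a further step of the class: its electronic barrier less 0.9 kcal/mol, margin 0.7 kcal/mol: enough in at least four of five counted steps. Here: 64.6 kcal/mol less 0.9 kcal/mol leaves 63.7 kcal/mol, against 63.1 kcal/mol computed: 0.6 kcal/mol apart, inside the margin.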